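The forecaster reasoned that a negative charge passing from carbon to oxygen should make the step clearly exothermic, and it concluded that the transition state should be early. The step drawn here, read from left to right, is a [2,3]-Wittig rearrangement. The reactant `[CH2:1]=[C:7]([CH2:3][O:2][CH-:9][c:4]1ccccc1)N(C)C` is an anion with its formal negative charge on C9. That carbon bears one hydrogen, the phenyl ring through C4, and the ether oxygen O2. O2 is joined to C3 and C3 to C7, and C7 carries the dimethylamino group and a double bond to the methylene end C1. In the product `[CH2:3]=[C:7]([CH2:1][C@H:9]([O-:2])[c:4]1ccccc1)N(C)C` the formal negative charge stands on O2, and C9 carries O2, the phenyl ring and a new bond to C1. The drawn structures fix the changes: C1-C9 forms and C3-O2 breaks, while C1-C7 drops to a single bond and C7-C3 rises to a double bond.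

The forecaster reasoned that the phenyl ring should delocalise the charge at C9 and lower its nucleophilicity, and it argued that this should raise the barrier. The forecaster thought that the dimethylamino group on C7 should make the alkene electron-rich, and it judged that donation from the carbanion into C1 should be disfavoured. That effect too was thought to push the barrier up. The forecaster inferred a figure for the barrier from these two effects. The forecaster reasoned that C1-C9 would stay long at the transition state, because a delocalised carbanion should have no need to commit fully. It reasoned that O2 should be a good leaving group once charge had gathered there, and it concluded that C3-O2 should be clearly stretched at the transition state.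

The calculation takes up these questions one at a time, beginning with the geometry. It locates a saddle point with a single imaginary frequency of 462i cm-1. Of the stretching of the two forming and breaking bonds in the imaginary mode, C3-O2 makes up 100%. The bond that must break is the natural one to measure next. It starts with a C3-O2 distance of 1.42 Å at the reactant end of the path and reaches a C3-O2 distance of 1.73 Å at the transition state. The forecast of 1.95 Å for C3-O2 came out 0.22 Å too long. Attention then moves to the bond that must form, between the carbanion carbon and the methylene end. These two atoms stand apart with a C1-C9 distance of 3.03 Å. The forecast of 2.30 Å for C1-C9 came out 0.73 Å too short. The path ends with a C1-C9 distance of 1.63 Å at the product end of the path.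

Distances are one measure of progress and bond orders another; here by bond order is meant the Wiberg bond order in the IAO basis, by charge the IAO charge, at B3LYP-D3(BJ)/def2-SVP. The forming and breaking bonds show C1-C9 with a bond order of 0.11 at the transition state and C3-O2 with a bond order of 0.62. The three-carbon unit around C7 carries C7-C3 with a bond order of 1.18 and C1-C7 with a bond order of 1.65. The link from the carbanion carbon into the phenyl ring has C9-C4 with a bond order of 1.32. Put as progress, C1-C9 stands at 12% of its change in bond order, and C3-O2 stands at 36% of its change in bond order. At the transition state, C1-C9 is less advanced than C3-O2. The two forming and breaking bonds have made 24% of their change in bond order on average at the transition state. As for the place of the saddle point along the path, the blind forecast that the transition state would be early holds: the saddle point is early.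

The charges on the carbon atoms at the reacting sites complete the structural account. For the carbanion centre, the calculation sets a charge of -0.21 e on C9 at the reactant end of the path beside a charge of -0.09 e on C9 at the transition state. At the carbon bonded to the ether oxygen, the pair is a charge of -0.04 e on C3 at the reactant end of the path and a charge of -0.18 e on C3 at the transition state.

The energies come last. Barriers are counted from the minimum at the reactant end of the path; unless something else is named they are given in enthalpy, in the gas phase, at ωB97M-V/def2-TZVP//B3LYP-D3(BJ)/def2-SVP. Over the whole step the calculation has a reaction energy of -24.6 kcal/mol in enthalpy between the minima at the two ends of the path at ωB97M-V/def2-TZVP//B3LYP-D3(BJ)/def2-SVP in the gas phase. The barrier itself comes in several versions. Turning to the surroundings, going from the gas phase to the SMD (solvation model based on density) continuum model of toluene at B3LYP-D3(BJ)/def2-SVP, in electronic energy, raises the barrier, counted from the reactant at its lowest located minimum, by 1.9 kcal/mol. Going from the gas phase to the SMD (solvation model based on density) continuum model of acetonitrile at B3LYP-D3(BJ)/def2-SVP, in electronic energy, raises the barrier, counted from the reactant at its lowest located minimum, by 3.3 kcal/mol. Back in the gas phase, on the geometries optimised at B3LYP-D3(BJ)/def2-SVP, the saddle point's and those of the minima on both sides, the barrier in enthalpy above the minimum at the reactant end of the path in the gas phase comes to 7.3 kcal/mol at B3LYP-D3(BJ)/def2-SVP, 6.1 kcal/mol at B3LYP-D3(BJ)/def2-TZVP, 12.0 kcal/mol at M06-2X/6-311+G(d,p), 9.8 kcal/mol at PBE0-D3(BJ)/def2-SVP and 13.3 kcal/mol at ωB97M-V/def2-TZVP. The blind forecast of 15.0 kcal/mol for the barrier in enthalpy above the minimum at the reactant end of the path at ωB97M-V/def2-TZVP//B3LYP-D3(BJ)/def2-SVP in the gas phase came out 1.7 kcal/mol too high, which counts as a hit.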